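`[H]/[O+:8]=[C-:6]\[CH:1]=[C:5](\C)[CH:2]1N[CH2:3]1`

Notes to self on the aziridine ring expansion. Start with the ring of atoms in which the bonds change: C3, C6, C1, C5 and C2, five atoms in all. The reactant is `[H]/[O+:8]=[C-:6]\[CH:1]=[C:5](\C)[CH:2]1N[CH2:3]1`. C2 and C3 are the two carbons of a three-membered ring that also holds a nitrogen. C2 is attached to C5, which carries a methyl group and is drawn with a double bond to C1. C1 is attached to C6, the carbon drawn with a negative formal charge, and C6 is drawn with a double bond to O8, which carries a hydrogen and the positive formal charge. The product is `C[C:5]1=[CH:2]N[CH2:3][C:6]([OH:8])=[CH:1]1`, a six-membered ring that runs C5, C2, nitrogen, C3, C6, C1.

Reading the two drawings against each other: C3-C6 forms and C3-C2 breaks. So C3 keeps its nitrogen and moves from one carbon neighbour to another, and the small ring opens as the six-membered ring closes. The rest is a shift of the drawn double bonds. C6-O8 drops to a single bond, leaving a hydroxyl group on C6. C6-C1 rises to a double bond. C5-C1 drops to a single bond. C5-C2 rises to a double bond. The formal charges of the reactant are gone in the product.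

Questions to carry along the path. How high is the barrier? Where on the path does the transition state lie? Do the bond changes come in one go or in separate stages? Where do C3-C6 and C3-C2 stand at given points?

Conventions: by bond order is meant the Wiberg bond order in the IAO basis. Also, what follows is electronic energy at B3LYP-D3(BJ)/def2-SVP in the gas phase wherever nothing else is named, with each barrier counted from the minimum at the reactant end of the path.

Now walk from the reactant end. The thing to watch is C3 and its two carbon partners, C2 on the old side and C6 on the new side. According to the calculation, 24% into the stretch of the path in which the bonds change, the electronic energy at B3LYP-D3(BJ)/def2-SVP in the gas phase stands at 35.7 kcal/mol above the minimum at the reactant end of the path; C3-C6 is 2.32 Å long (bond order 0.24), C3-C2 is 1.74 Å long (0.69).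

Where is the top? The calculation places it close by: the transition state lies at 28% of the stretch of the path in which the bonds change. On the position question, judged by how far the bond changes have come, the transition state is early. The climb comes out as a 36.2 kcal/mol barrier in electronic energy above the minimum at the reactant end of the path at B3LYP-D3(BJ)/def2-SVP in the gas phase. A single point on the same geometry gives a 40.1 kcal/mol barrier in electronic energy above the minimum at the reactant end of the path at ωB97M-V/def2-TZVP//B3LYP-D3(BJ)/def2-SVP in the gas phase.

Next, the stage question: along the path the bonds change in one stage. For the two bonds at C3 the calculation gives midpoints. C3-C2 reaches half of its change at 36% of the stretch of the path in which the bonds change. C3-C6 reaches half of its change at 42% of that stretch.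

Past the top, look again at C3 and at the same two distances, now on the product side of the path, and at where the energy stands relative to the starting minimum. Here the calculation shows that 74% into the stretch of the path in which the bonds change, the electronic energy at B3LYP-D3(BJ)/def2-SVP in the gas phase stands at -9.8 kcal/mol above the minimum at the reactant end of the path; C3-C6 is 1.99 Å long (bond order 0.80), C3-C2 is 2.15 Å long (0.06).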